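`C[C@:8]1(C2OCCO2)[CH2:1][N:3]1[N:5]=O`

The question is how high the barrier of one given step stands, and from where and at which level that height is counted.

The reactant is built on a three-membered ring of two carbons and one nitrogen. The ring carbon C8 carries a methyl group and a side ring. That side ring has five atoms, two of them oxygen. C1 is a methylene end, and N3 carries N5, the nitrogen of the nitroso group. The step as drawn is `C[C@:8]1(C2OCCO2)[CH2:1][N:3]1[N:5]=O>>C[C:8](C1OCCO1)=[CH2:1].O=[N+:5]=[N-:3]`.

As drawn, from left to right, this step is a cheletropic loss of nitrous oxide from an N-nitrosoaziridine.

Two bonds break, C8-N3 and C1-N3, and N3 leaves with N5 and its oxygen. In the drawn product, C8-C1 rises to a double bond, and N3-N5 rises to a double bond as well. How high is the saddle point between these two ends? From which minimum is its height counted? How does the number respond to the level of theory and to the medium?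

The setting, unless another is named: electronic energy, ωB97M-V/def2-TZVP//B3LYP-D3(BJ)/def2-SVP, the gas phase, with a barrier measured from the reactant at its lowest located minimum. The step has a 26.9 kcal/mol barrier in electronic energy above the reactant at its lowest located minimum at ωB97M-V/def2-TZVP//B3LYP-D3(BJ)/def2-SVP in the gas phase.

The minimum at the reactant end of the path offers a starting point of its own. Counted from there, the same saddle point carries a 28.4 kcal/mol barrier in electronic energy above the minimum at the reactant end of the path at ωB97M-V/def2-TZVP//B3LYP-D3(BJ)/def2-SVP in the gas phase.

In the next comparison the geometries stay as they are, and only the level of theory changes. Level after level on the same structures (the saddle point and the minima on both sides, from B3LYP-D3(BJ)/def2-SVP), the barrier in electronic energy above the reactant at its lowest located minimum in the gas phase reads 25.5 kcal/mol at B3LYP-D3(BJ)/def2-SVP, 30.3 kcal/mol at PBE0-D3(BJ)/def2-SVP, 27.2 kcal/mol at ωB97X-D/6-311+G(d,p), 26.9 kcal/mol at ωB97X-D/def2-TZVP and 26.9 kcal/mol at ωB97M-V/def2-TZVP. Each of these can also be set against the level of the geometry itself. Going from B3LYP-D3(BJ)/def2-SVP to PBE0-D3(BJ)/def2-SVP//B3LYP-D3(BJ)/def2-SVP, in electronic energy in the gas phase, raises the barrier, counted from the reactant at its lowest located minimum, by 4.8 kcal/mol. Likewise, going from B3LYP-D3(BJ)/def2-SVP to ωB97X-D/6-311+G(d,p)//B3LYP-D3(BJ)/def2-SVP, in electronic energy in the gas phase, raises the barrier, counted from the reactant at its lowest located minimum, by 1.7 kcal/mol. Also, going from B3LYP-D3(BJ)/def2-SVP to ωB97X-D/def2-TZVP//B3LYP-D3(BJ)/def2-SVP, in electronic energy in the gas phase, raises the barrier, counted from the reactant at its lowest located minimum, by 1.4 kcal/mol.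

Solvent comes last. Going from the gas phase to a conductor-like polarizable continuum model of acetonitrile at B3LYP-D3(BJ)/def2-SVP, in electronic energy, lowers the barrier, counted from the reactant at its lowest located minimum, by 3.5 kcal/mol. Likewise, going from the gas phase to the SMD (solvation model based on density) continuum model of acetonitrile at B3LYP-D3(BJ)/def2-SVP, in electronic energy, lowers the barrier, counted from the reactant at its lowest located minimum, by 3.1 kcal/mol. Also, going from the gas phase to a conductor-like polarizable continuum model of toluene at B3LYP-D3(BJ)/def2-SVP, in electronic energy, lowers the barrier, counted from the reactant at its lowest located minimum, by 1.8 kcal/mol.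

Where does the step lead once the saddle point is passed? The path has a -27.7 kcal/mol reaction energy in electronic energy between the minima at the two ends of the path at B3LYP-D3(BJ)/def2-SVP in the gas phase. The step shows a -24.8 kcal/mol reaction energy in electronic energy between the minima at the two ends of the path at ωB97M-V/def2-TZVP//B3LYP-D3(BJ)/def2-SVP in the gas phase.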